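The ring in which the bonds change has five atoms, and I read it off the drawing: `C1CC[CH:8]=[N+:3]([O-:7])C1.c1coc([C:9]#[CH:6])c1>>c1coc([C:9]2=[CH:6][C@H:8]3CCCC[N:3]3[O:7]2)c1`. C8, N3 and O7 belong to the left partner. Its own ring holds six atoms. C9 and C6 belong to the alkyne, which carries the furan ring on C9. N3 has a formal positive charge and O7 a formal negative one. Two bonds form: C8-C6 and O7-C9. C8-N3 drops to a single bond. C6-C9 is drawn triple on the left and double on the right. The new ring holds C8, C6, C9, O7 and N3, and the product carries no formal charges.

As drawn, from left to right, this step is a 1,3-dipolar cycloaddition of a nitrone to an alkyne.

Now the open questions. How high is the climb to the saddle point? From which starting point do I count it? What happens to the number on the same geometries at other levels?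

I settle the terms before any energy: the setting, unless another is named: electronic energy, ωB97M-V/def2-TZVP//B3LYP-D3(BJ)/def2-SVP, the gas phase, with a barrier measured from the separated molecules. I commit to that zero, and the saddle point carries a 10.0 kcal/mol barrier above the separated molecules, in electronic energy at ωB97M-V/def2-TZVP//B3LYP-D3(BJ)/def2-SVP in the gas phase.

The two partners also form a complex. That complex is a second starting point, so I count from it now. The same saddle point then carries a 15.7 kcal/mol barrier above the complex of the two partners, in electronic energy at ωB97M-V/def2-TZVP//B3LYP-D3(BJ)/def2-SVP in the gas phase.

Next I set the two zeros side by side at the level of the geometries. Counted from the complex of the two partners the barrier in electronic energy at B3LYP-D3(BJ)/def2-SVP in the gas phase is 8.0 kcal/mol higher than counted from the separated molecules. One caution: in a basis of this size each partner borrows the other's basis functions once the two are close, which lowers the complex and the transition state by a few kcal/mol against the separated molecules (basis-set superposition).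

Now I hold the geometries fixed and change the level. On the geometries optimised at B3LYP-D3(BJ)/def2-SVP, the saddle point's and those of the minima on both sides, the barrier in electronic energy above the separated molecules in the gas phase comes to 4.7 kcal/mol at B3LYP-D3(BJ)/def2-SVP, 9.3 kcal/mol at B3LYP-D3(BJ)/def2-TZVP, 7.4 kcal/mol at ωB97X-D/def2-SVP and 10.0 kcal/mol at ωB97M-V/def2-TZVP.

I take one change at a time. I keep the functional and change the basis set. In electronic energy in the gas phase, the change from B3LYP-D3(BJ)/def2-SVP to B3LYP-D3(BJ)/def2-TZVP//B3LYP-D3(BJ)/def2-SVP raises the barrier, counted from the separated molecules, by 4.6 kcal/mol.

I keep the basis set and change the functional. In electronic energy in the gas phase, the change from B3LYP-D3(BJ)/def2-SVP to ωB97X-D/def2-SVP//B3LYP-D3(BJ)/def2-SVP raises the barrier, counted from the separated molecules, by 2.7 kcal/mol.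

That leaves the place where the step leads.

The step carries a reaction energy of -44.6 kcal/mol between the minima at the two ends of the path, in electronic energy at ωB97M-V/def2-TZVP//B3LYP-D3(BJ)/def2-SVP in the gas phase.

The calculation reports a reaction energy of -40.3 kcal/mol between the minima at the two ends of the path, in electronic energy at B3LYP-D3(BJ)/def2-SVP in the gas phase.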